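The ring of atoms in which the bonds change is assembled from the two reactants of `CC(C)/[CH:7]=[S+:2]/[O-:6].O=C[CH:1]=[CH2:8]>>CC(C)[C@H:7]1[S:2][O:6][CH2:8][C@H:1]1C=O`. One reactant contributes a chain of three atoms, C7, S2 and O6. C7 carries an isopropyl group and one hydrogen, a double bond joins C7 to S2, and O6 is attached to S2 by a single bond. The formal charges of this reactant stand on the same chain, positive on S2 and negative on O6. The other reactant, an unsaturated aldehyde, contributes two atoms, C1 and C8. C1 bears the formyl group and one hydrogen, C8 is a methylene end, and a double bond joins the two. The step is thus a cycloaddition of the three-atom chain across that double bond. At the transition state the reacting atoms form a ring of five atoms, and this transition state is endo, with the carbonyl of the formyl group s-trans to the reacting C1-C8 double bond.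

Which ends meet can be read from the product. C7 is bonded to C1 there and O6 to C8, so the carbon with the isopropyl group stands next to the carbon with the formyl group, and the methylene carbon is bonded to oxygen. Two bonds form in this one step: C7-C1 and O6-C8. C7-S2 drops to a single bond, and C1-C8 drops to a single bond. S2-O6 is drawn as a single bond on both sides of the arrow. The product is a saturated ring of five atoms, with one sulfur, one oxygen and three carbons, and it carries no formal charges. S2 has two neighbours in it, C7 and O6. C7 and C1 are stereocentres as drawn, and the isopropyl and formyl groups stand on them outside the ring. The carbon-oxygen double bond of the formyl group is drawn unchanged, and no hydrogen moves.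

How high is the barrier of this step? Energies are electronic, at B3LYP-D3(BJ)/def2-SVP; the barrier is counted from the complex of the two partners; each number in a solvent rests on single points at the gas-phase geometries and is set against the gas phase; 0.5 kcal/mol or less counts as about the same. The calculation gives this ring closure a barrier of 12.1 kcal/mol in the gas phase. Acetonitrile raises the barrier by 0.5 kcal/mol in the conductor-like model and lowers it by 0.1 kcal/mol in SMD: both count as about the same as in the gas phase. Toluene raises the barrier by 0.3 kcal/mol in the conductor-like model and lowers it by 0.1 kcal/mol in SMD: both count as about the same as in the gas phase. Acetonitrile and toluene leave the barrier about where the other does, 0.2 kcal/mol apart, both in the conductor-like model. Charges are IAO charges. The labelled atoms, as drawn, are C7, S2 and O6 of the chain and C1 and C8 of the aldehyde, and at them C7-C1 forms, O6-C8 forms, C7-S2 drops to a single bond and C1-C8 drops to a single bond. At the transition state the labelled atoms bear 0.50 e less charge, signs aside, than at the reactant end of the path. Of every 100 steps computed alike whose labelled atoms bear over 0.10 e less charge, signs aside, at the transition state, acetonitrile in the conductor-like model lowers the barrier in 31, leaves it about the same in 35 and raises it in 34: this step is one of the 35 with about the same barrier; in SMD acetonitrile leaves this step's barrier about the same. Oxidised sulfur needs a larger basis than def2-SVP. This step's gas-phase barrier is better taken from ωB97M-V/def2-TZVP, which on the same geometries gives 20.4 kcal/mol.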